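Start with the groups at the reacting atoms, as drawn in `C[CH:8]=[N+:4]=[N-:2].CN(C)C(=O)C[C:6]#[CH:7]>>CN(C)C(=O)C[C:6]1=[CH:7][N:2]=[N:4][C@H:8]1C`. As drawn, from left to right, this step is a 1,3-dipolar cycloaddition of a diazo compound to an alkyne.

The diazo compound `C[CH:8]=[N+:4]=[N-:2]` carries a methyl group and a hydrogen on C8. C8 is bonded to N4, which bears the formal positive charge, and N4 to the end nitrogen N2, which bears the formal negative charge. The alkyne `CN(C)C(=O)C[C:6]#[CH:7]` has a hydrogen on its end carbon C7. Its inner carbon C6 carries a methylene group, and that methylene links to the carbonyl carbon of a dimethylamide group.

Two bonds form: C8-C6 joins the methyl-bearing carbon to the carbon with the amide side chain, and N2-C7 joins the end nitrogen to the carbon with the hydrogen. C8-N4 drops to a single bond. C6-C7 drops to a double bond. The product `CN(C)C(=O)C[C:6]1=[CH:7][N:2]=[N:4][C@H:8]1C` is a five-membered ring of C6, C7, N2, N4 and C8. The formal charges on N4 and N2 are gone there. C8 now bears four different substituents, and its configuration is drawn.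

As its zero a barrier has the separated molecules; the level is B3LYP-D3(BJ)/def2-SVP throughout, and the kind of energy is electronic; every structure stays as optimised in the gas phase; a solvent model changes the energy alone. For this step a barrier of 11.0 kcal/mol in a conductor-like polarizable continuum model of acetonitrile stands beside one of 10.8 kcal/mol in the SMD (solvation model based on density) continuum model of acetonitrile; the shift with the change of model is -0.2 kcal/mol. In the class as counted, 520 steps, the shifts centre on a median of -0.8 kcal/mol, with eight of ten inside -1.3 kcal/mol to -0.2 kcal/mol; this step belongs to those counted and lies at the upper edge of that span. Should a further step of the class come up, to get the barrier in the SMD model of acetonitrile, take 0.8 kcal/mol off the one in the conductor-like model of acetonitrile; the margin on that is 0.6 kcal/mol (so far does the span reach from its median); the margin takes up the spread of the shift: how near a continuum model comes to a real solvent is another matter; with 0.6 kcal/mol of margin on 0.8 kcal/mol, eight cases of ten share the sign of the shift, while its size runs from -1.3 kcal/mol to -0.2 kcal/mol. For the step at hand, 11.0 kcal/mol less 0.8 kcal/mol gives 10.2 kcal/mol; computed in the SMD model of acetonitrile, the barrier is 10.8 kcal/mol, so that 0.6 kcal/mol lies between the two, inside the margin; the barrier in the conductor-like model of acetonitrile, left as it is, lies 0.2 kcal/mol from the value computed in the SMD model of acetonitrile: nearer than the rule's estimate.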